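The case is this benzofuran amide: `N1(C[CH2:1][N:4]([CH2:3]C1)[C:6]([c:5]1[o:2]c2c(c1C)c(OC)cc(O)c2C(N)=O)=[O:7])c1cccc(c1)C(F)(F)F`. Start at the methoxy group on the benzene half of the benzofuran, a ring that also carries a hydroxyl group and a primary carboxamide. In the fused furan ring, C5 stands between O2 and a carbon bearing a methyl group. C5 is bonded to the carbonyl carbon C6, which holds O7 and N4. N4 belongs to a piperazine and is bonded to C1 and C3, and the far ring nitrogen carries a benzene ring with a trifluoromethyl group. The moving part is C6-N4. The step is a rotation around the carbon-nitrogen bond of a tertiary amide. A blind forecast came first, and the calculation followed it. The origin of both geometries and energies is a neural network potential named OrbMol v2.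

Working from the kind of step, the drawing and a short note on the start, with no number in hand, the forecaster reasoned that the lone pair on N4 fed the carbonyl and that the rotation had to break that overlap. At the saddle point it pictured the piperazine ring standing roughly perpendicular to the carbonyl plane, with N4 pyramidalised and its lone pair cut off from the carbonyl. It judged the barrier lower than in a simple dialkyl acetamide, for the electron-rich C5 competed with N4 in donating to the carbonyl and could partly strengthen that donation once nitrogen let go. The methyl group beside C5 seemed to crowd the amide and leave the starting form strained, and the forecaster thought rotation would relieve part of that. It dismissed the electron-poor aryl group on the far piperazine nitrogen as a weak pull across the ring. It took the start and end as almost equivalent, and it noted that the gas phase removed the stabilisation a polar medium gives the ground state. It also pictured the axis stretching to a single-bond value at the saddle point.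

OrbMol v2 aims to copy ωB97M-V in def2-TZVPD. The reading begins at the axis. C6-N4 runs from 1.37 Å through 1.44 Å at the transition state to 1.37 Å. The guess for the axis at the transition state, 1.45 Å, proved 0.01 Å too long. At the transition state the total of the bond angles around N4 comes to about 330°; it is 352° in the first minimum and 352° in the second minimum. The dihedral angle O7-C6-N4-C3 moves from about 0° in the first minimum to -61° in the transition structure and to about -145° in the second minimum. At the saddle point C3 and C1 straddle the carbonyl plane and lean toward O7. The carbonyl side comes next. The group joined through C5-C6 turns as well: in the first minimum the twist about C5-C6 (zero when flat) is about 35°, at the saddle point about 0°, in the second minimum about 35°. C6-C5 measures 1.46 Å at the saddle, against 1.48 Å in the first minimum and 1.48 Å in the second minimum. C6-O7 passes from 1.22 Å in the first minimum to 1.21 Å in the transition structure and to 1.22 Å in the second minimum. The two ends then stand side by side. The side of O7 is held by C3 in the first minimum and by C1 in the second minimum. The drawing makes C3 and C1 equivalent: the two ends differ only in how the rest is folded.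

Numbers mean gas-phase electronic energy, counted from the first minimum. The path from the first minimum involves a climb of 10.0 kcal/mol to the saddle point. A single initial conformer stands behind the barrier. End minus start is -0.1 kcal/mol, too little to call one the lower. Just one of the two ways over the top was followed. The forecast can now be set against that climb: the forecast of 13.5 kcal/mol for the barrier lay 3.5 kcal/mol too high.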